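Two bonds are at issue in `COc1cc[c:3]([O:1]/[C:7](C(F)(F)F)=[N:4]/C)cc1>>COc1cc[c:3]([N:4](C)[C:7](C(F)(F)F)=[O:1])cc1`: C3-N4 forms and C3-O1 breaks. The step drawn here, read from left to right, is a Chapman rearrangement. Let us read the board slowly. On the left, O1 bridges the ring carbon C3 and C7, and N4, which carries a methyl group, is double-bonded to C7. On the right, N4 holds the ring carbon C3, the methyl group and C7, and O1 stands on C7 as a carbonyl oxygen. So the aryl ring has moved from oxygen to nitrogen. Two further bonds answer to that move: O1-C7 rises to a double bond, and C7-N4 drops to a single bond. The trifluoromethyl group stays on C7 on both sides, and the methoxy group stays across the ring from C3.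

Our geometries come from one level, B3LYP-D3(BJ)/def2-SVP. The saddle point and the minima on both sides are optimised there, and each other level on our list is a single point on those same geometries. We have three things to ask. How high is the saddle point above the reactant at each level? How far does the number differ from one level to the next? And what energy lies between the two ends of the step?

Before we write a number, one convention: unless something else is named, an energy here is an electronic energy at B3LYP-D3(BJ)/def2-SVP in the gas phase, and a barrier is counted from the reactant at its lowest located minimum. We take the shifts one level at a time and keep the barriers for afterwards. For our opening entry, in electronic energy in the gas phase, the change from B3LYP-D3(BJ)/def2-SVP to B3LYP/6-31G(d)//B3LYP-D3(BJ)/def2-SVP moves the barrier, counted from the reactant at its lowest located minimum, by 0.1 kcal/mol, which counts as about the same. Next, in electronic energy in the gas phase, the change from B3LYP-D3(BJ)/def2-SVP to ωB97M-V/def2-TZVP//B3LYP-D3(BJ)/def2-SVP moves the barrier, counted from the reactant at its lowest located minimum, by 0.2 kcal/mol, which counts as about the same. For our third entry, in electronic energy in the gas phase, the change from B3LYP-D3(BJ)/def2-SVP to ωB97X-D/6-311+G(d,p)//B3LYP-D3(BJ)/def2-SVP moves the barrier, counted from the reactant at its lowest located minimum, by 0.4 kcal/mol, which counts as about the same. For our fourth entry, in electronic energy in the gas phase, the change from B3LYP-D3(BJ)/def2-SVP to ωB97X-D/def2-TZVP//B3LYP-D3(BJ)/def2-SVP moves the barrier, counted from the reactant at its lowest located minimum, by 0.6 kcal/mol, which counts as about the same.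

Now the barriers themselves, in the same order, with the geometry's own level at the head of the column. The calculation gives a barrier in electronic energy above the reactant at its lowest located minimum at B3LYP-D3(BJ)/def2-SVP in the gas phase that comes to 45.8 kcal/mol. Beside it we write a barrier in electronic energy above the reactant at its lowest located minimum at B3LYP/6-31G(d)//B3LYP-D3(BJ)/def2-SVP in the gas phase that comes to 45.6 kcal/mol. Then comes a barrier in electronic energy above the reactant at its lowest located minimum at ωB97M-V/def2-TZVP//B3LYP-D3(BJ)/def2-SVP in the gas phase that comes to 46.0 kcal/mol. The fourth line carries a barrier in electronic energy above the reactant at its lowest located minimum at ωB97X-D/6-311+G(d,p)//B3LYP-D3(BJ)/def2-SVP in the gas phase that comes to 46.2 kcal/mol. The column ends with a barrier in electronic energy above the reactant at its lowest located minimum at ωB97X-D/def2-TZVP//B3LYP-D3(BJ)/def2-SVP in the gas phase that comes to 46.4 kcal/mol.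

Now the two ends of the step, in the same order once more. We start this column with a reaction energy of -22.6 kcal/mol in electronic energy between the separate, relaxed molecules of the two sides at B3LYP-D3(BJ)/def2-SVP in the gas phase. Beside it stands a reaction energy of -19.1 kcal/mol in electronic energy between the separate, relaxed molecules of the two sides at B3LYP/6-31G(d)//B3LYP-D3(BJ)/def2-SVP in the gas phase. Then we have a reaction energy of -22.6 kcal/mol in electronic energy between the separate, relaxed molecules of the two sides at ωB97M-V/def2-TZVP//B3LYP-D3(BJ)/def2-SVP in the gas phase. The fourth line has a reaction energy of -24.8 kcal/mol in electronic energy between the separate, relaxed molecules of the two sides at ωB97X-D/6-311+G(d,p)//B3LYP-D3(BJ)/def2-SVP in the gas phase. Our board closes on a reaction energy of -23.3 kcal/mol in electronic energy between the separate, relaxed molecules of the two sides at ωB97X-D/def2-TZVP//B3LYP-D3(BJ)/def2-SVP in the gas phase.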